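`C[CH3:7].[H]/N=[C:2](/C)[N:4](C)O`

A methyl group sits on each of C7, C2 and N4 in `C[CH3:7].[H]/N=[C:2](/C)[N:4](C)O>>C[NH:4]O.[H]/N=[C:2](/C)[CH2:7]C`.

A carbon-carbon bond forms, a hydrogen-nitrogen bond forms, a carbon-hydrogen bond breaks and a carbon-nitrogen bond breaks: this step and the other members of its class, steps that start from two molecules, taken from a public data set and computed anew, share this pattern of bonds. Membership goes by the changing bonds and by which of them share an atom, not by what else the molecules bear; the largest member has 10 non-hydrogen atoms.

What are the two molecules? The first is ethane, with C7 as one of its two carbons and H7 as one of the three hydrogens on C7. The second is built round C2, which carries its methyl group, a double bond to an imine nitrogen bearing one hydrogen, and a single bond to N4. Besides C2 and its methyl group, N4 carries a hydroxy group. Neither molecule bears a formal charge.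

Which bonds change, and between which atoms? Two single bonds break: C7-H7 in ethane and N4-C2 in the second molecule. Two new bonds form between the molecules: C2-C7 joins the two carbons, and N4-H7 joins the nitrogen to the hydrogen taken from ethane. At the saddle point, the reacting atoms C2, N4, H7 and C7 form a ring of four atoms.

What is new in the products? C2 now bears an ethyl group, made up of C7 and its methyl group, and N4 now bears the former H7 in place of C2.

On geometries from B3LYP-D3(BJ)/def2-SVP throughout: electronic energies in the gas phase, with barriers from the separated molecules.

+0.6 kcal/mol: by so much this step's barrier moves from M06-2X/def2-TZVP, 84.7 kcal/mol, to ωB97M-V/def2-TZVP, 85.3 kcal/mol. Of its class 130 steps are computed alike: for them that move has a median of 0.0 kcal/mol, and eight of ten lie between -0.9 kcal/mol and +0.5 kcal/mol: this step lies over the upper end of that span. The class's median move is small, 0.0 kcal/mol, so it is the allowance that counts; for a next step of this class computed alike, add the class's median to its barrier at M06-2X/def2-TZVP and allow 0.9 kcal/mol either way for the barrier at ωB97M-V/def2-TZVP: the sum lay that near in eight of ten or more of the steps counted. With nothing added this step's barriers at M06-2X/def2-TZVP and at ωB97M-V/def2-TZVP lie 0.6 kcal/mol apart; the class's median added gives a sum of 84.7 kcal/mol, 0.6 kcal/mol away: within the allowance; the allowance is the greater distance from the median to an end of the span, so a step past the end nearer the median may still lie within it. The 130 steps counted include this step.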